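How do I read this silyl ketone's rearrangement from its structures, and how high is its barrier?

Look at what the drawing puts at each reacting atom: `C[Si:3](C)(C)[CH2:2][C:7](c1cccc(Cl)c1)=[O:6]>>C[Si:3](C)(C)[O:6][C:7](c1cccc(Cl)c1)=[CH2:2]`. The step drawn here, read from left to right, is a 1,3-shift of a silyl group from carbon to oxygen.

Si3 carries three methyl groups, and its fourth bond goes to C2. C2 is a methylene carbon with two hydrogens, and it stands between Si3 and the carbonyl carbon C7. C7 holds a double bond to O6 and a single bond to a benzene ring of six carbons, and that ring has a chlorine in the meta position relative to C7. So the reactant is a ketone with a trimethylsilylmethyl group on one side and a meta-chlorophenyl group on the other. In this drawing O6 is bonded to C7 alone.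

Now read the two sides of the arrow for what differs. Reactant and product are isomers, and each side of the arrow holds one molecule. Si3-C2 breaks, and Si3-O6 forms. C2-C7 rises to a double bond, and C7-O6 drops to a single bond. The three methyl groups stay on Si3, the two hydrogens stay on C2, and the meta-chlorophenyl group stays on C7, with its chlorine in place. Si3 has four bonds on both sides of the arrow, and C7 has three neighbours on both sides: C2, O6 and the ring carbon.

The product is a silyl enol ether. O6 now bears Si3 as well as C7, and C2 has become a methylene end, double-bonded to C7.

Counted from the reactant at its lowest located minimum; in this class one molecule passes through the saddle point; all at B3LYP-D3(BJ)/def2-SVP in the gas phase, the geometries and harmonic frequencies too. Vibrations keep half a quantum each even at absolute zero: the zero-point energy; its change on the way to the saddle point goes into the barrier. This reaction's barrier: 34.1 kcal/mol in electronic energy, 33.0 kcal/mol with zero-point energy; the correction is -1.1 kcal/mol. In the 135 reactions counted for this class the median correction is -1.0 kcal/mol, four in five from -1.2 kcal/mol to -0.8 kcal/mol. Among these reactions a correction of -1.0 kcal/mol brought the electronic barrier to the one with zero-point energy, within a margin of 0.2 kcal/mol, in at least four cases in five. Here: 33.1 kcal/mol with the median correction, 33.0 kcal/mol by the calculation: 0.1 kcal/mol apart, inside the margin.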